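`CC(C)[C:9]1=[CH:7][CH2:4][C:1](=O)[O:5][C@H:3]1C`

Both reactions start from a six-membered ring with an ester group in it. The ring runs C1, O5, C3, C9, C7, C4 and back to C1, and C3 carries a methyl group. Both reactions give up carbon dioxide in a single drawn step. For the isopropyl member the labelled reaction is `CC(C)[C:9]1=[CH:7][CH2:4][C:1](=O)[O:5][C@H:3]1C>>CC(C)/[C:9]([CH:7]=[CH2:4])=[CH:3]\C.O=[C:1]=[O:5]`, and the propanoyl member runs the same way on the same labels. C4-C1 and C3-O5 break. C4-C7, C9-C3 and O5-C1 each rise to a double bond, and C7-C9 drops to a single bond. What remains of the ring is a diene, and C1 and O5 leave in the carbon dioxide.

One group differs, the one on C9. The isopropyl member is `CC(C)[C:9]1=[CH:7][CH2:4][C:1](=O)[O:5][C@H:3]1C` and the propanoyl member is `CCC(=O)[C:9]1=[CH:7][CH2:4][C:1](=O)[O:5][C@@H:3]1C`. C9 is itself a reacting atom, with C7-C9 and C9-C3 both changing, and it stands next to C3, whose bond to O5 breaks. Two things are open. How high is the barrier in each member? And how far has each breaking bond come at the transition state?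

The barrier comes first. Barriers are counted from the reactant at its lowest located minimum; unless something else is named they are given in electronic energy, in the gas phase, at ωB97M-V/def2-TZVP//B3LYP-D3(BJ)/def2-SVP. In the calculation, going from the isopropyl member to the propanoyl member raises the barrier in electronic energy above the reactant at its lowest located minimum at ωB97M-V/def2-TZVP//B3LYP-D3(BJ)/def2-SVP in the gas phase by 1.1 kcal/mol, from 43.0 kcal/mol to 44.1 kcal/mol.

That settles the height, and the transition state is next. By bond order is meant the Wiberg bond order in the IAO basis, by charge the IAO charge, at B3LYP-D3(BJ)/def2-SVP. The group stands on C9, and C9 is joined to C3. The next bond to ask about is C3-O5. How far has it come in each member? The two members are about the same in the share of its change in bond order that C3-O5 has made, the charge on C4 and the charge on C1, all at the transition state. Within each member, the two breaking bonds can then be set against each other. C3-O5 is further along than C4-C1 at the transition state of the isopropyl member; at the transition state of the propanoyl member, C3-O5 is further along than C4-C1.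

The other breaking bond comes next. C4 is joined to C7, and C7 to C9. How far has C4-C1 come in each member? The share of its change in bond order that C4-C1 has made at the transition state of the propanoyl member, 43%, is larger than that at the transition state of the isopropyl member, 34%. For the place of the saddle point on the path, the transition state is central in both members.

Where does each step end? The reaction energy in electronic energy between the separate, relaxed molecules of the two sides at ωB97M-V/def2-TZVP//B3LYP-D3(BJ)/def2-SVP in the gas phase for the isopropyl member, 8.1 kcal/mol, and that for the propanoyl member, 8.9 kcal/mol, are about the same.

What remains is the charge on the two atoms that part when C3-O5 breaks. Start with the oxygen. The charge on O5 at the transition state of the propanoyl member, -0.44 e, is more positive than that at the transition state of the isopropyl member, -0.47 e. At the carbon, the charge on C3 at the transition state of the isopropyl member, 0.06 e, is more negative than that at the transition state of the propanoyl member, 0.10 e. Does the charge on C3 go along with the barrier in this pair?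

In this pair the lower barrier in electronic energy above the reactant at its lowest located minimum at ωB97M-V/def2-TZVP//B3LYP-D3(BJ)/def2-SVP in the gas phase goes with the less positive charge on C3 at the transition state.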